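Student: In `C[C:8]1(C)[C:7](=O)[O:3][C@H:2]1C(F)(F)F>>C[C:8](C)=[CH:2]C(F)(F)F.O=[C:7]=[O:3]`, which bonds have to be made and which have to be broken?

Tutor: C8-C7 and C2-O3 break, C8-C2 rises to a double bond, and O3-C7 rises to a double bond. As drawn, from left to right, this step is a loss of carbon dioxide from a beta-lactone ([2+2] cycloreversion to an alkene).

The left side is one molecule, `C[C:8]1(C)[C:7](=O)[O:3][C@H:2]1C(F)(F)F`, a four-membered ring built from three carbons and one oxygen. C7 is its carbonyl carbon. O3 bridges C7 and C2, and C8 bridges the same two carbons on the other side of the ring. The two bonds that break are opposite edges of this ring and have no atom in common.

The right side holds two molecules. The first, `C[C:8](C)=[CH:2]C(F)(F)F`, is an alkene whose double bond joins C8 and C2. The second, `O=[C:7]=[O:3]`, is carbon dioxide, built from C7, O3 and the carbonyl oxygen of the ring.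

Two methyl groups stand on C8, and a trifluoromethyl group and a hydrogen stand on C2. C2 is a stereocentre in the reactant as drawn, and in the alkene it is a doubly bonded carbon with no stereocentre. The two methyl groups on C8 are alike, so the new double bond has no cis and trans forms.

Both reaction energies are taken between the separate, relaxed molecules of the two sides, the reactant side's energy being taken off the product side's; throughout this class one molecule becomes two; the geometries, the harmonic frequencies and the energies all come from one level, B3LYP-D3(BJ)/def2-SVP in the gas phase. The correction of this step is -3.2 kcal/mol: its reaction energy is -12.2 kcal/mol in electronic energy and -15.4 kcal/mol with zero-point energy. The correction is a change in zero-point energy, the energy that every vibration keeps even at absolute zero: where one molecule splits, some of its vibrations turn into translation and rotation of the two parts, which takes from the product side's zero-point energy. Over all 8,144 computed steps in which one molecule becomes two, whatever their class, none larger than 24 non-hydrogen atoms, the median correction is -3.8 kcal/mol, four in five from -5.0 kcal/mol to -2.4 kcal/mol; for a step whose class is not counted, that gives: electronic reaction energy less 3.8 kcal/mol, margin 1.4 kcal/mol. The 172 steps counted for this class have their median correction at -2.6 kcal/mol, and four in five of the corrections lie between -3.2 kcal/mol and -2.3 kcal/mol; this step lies at the lower end of that range. The class's rule gives a further step's reaction energy with zero-point energy as its electronic reaction energy less 2.6 kcal/mol, give or take 0.6 kcal/mol (how far that range reaches from its median); the margins told here describe the correction's spread, not the reaction energy's accuracy. Worked on this step, the rule by the count of molecules gives -16.0 kcal/mol; computed: -15.4 kcal/mol; 0.6 kcal/mol apart, inside the count's margin of 1.4 kcal/mol. With the class's median instead, -12.2 kcal/mol less 2.6 kcal/mol makes -14.8 kcal/mol, 0.6 kcal/mol away from the computed -15.4 kcal/mol, inside the class's margin of 0.6 kcal/mol; the two estimates are equally close.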